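`C[C:1]([O:5][C@@H:9](CO)[CH:8]=[CH2:2])=[CH2:4]`

Let us draw the ring of six reacting atoms on the board: C1, O5, C9, C8, C2, C4, and back to C1. In the reactant `C[C:1]([O:5][C@@H:9](CO)[CH:8]=[CH2:2])=[CH2:4]` five of these links are already there. O5 ties the isopropenyl carbon C1 to the allylic carbon C9. C9 also carries the hydroxymethyl group and the vinyl unit C8, C2. The gap in the ring lies between the two methylene ends, C4 and C2.

Now we read the product, `C[C:1](=[O:5])[CH2:4][CH2:2]/[CH:8]=[CH:9]\CO`. C4-C2 forms. O5-C9 breaks. C1-O5 rises to a double bond, giving the ketone, and C4-C1 drops to a single bond. C9-C8 rises to a double bond, and C8-C2 drops to a single bond. So one bond forms, one breaks, and four change their order, all around the same ring. At the saddle point the calculation has these six atoms in a chair.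

What does it cost to reach that chair? And before we write any number, from which zero do we count, and with which method? We fix our convention once: what follows is electronic energy at ωB97M-V/def2-TZVP on geometries from B3LYP-D3(BJ)/def2-SVP in the gas phase wherever nothing else is named, with each barrier counted from the reactant at its lowest located minimum.

With that settled, the computed saddle point stands at a 32.2 kcal/mol barrier in electronic energy above the reactant at its lowest located minimum at ωB97M-V/def2-TZVP//B3LYP-D3(BJ)/def2-SVP in the gas phase.

The zero comes next. This chain has several minima, and the path from the saddle point ends at one of its own. Counting from there, we get a 27.6 kcal/mol barrier in electronic energy above the minimum at the reactant end of the path at ωB97M-V/def2-TZVP//B3LYP-D3(BJ)/def2-SVP in the gas phase.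

Then the method, with the geometries left untouched. We write the four values in a row: keeping the structures of the saddle point and of the minima on both sides as B3LYP-D3(BJ)/def2-SVP gave them, the barrier in electronic energy above the reactant at its lowest located minimum in the gas phase is 24.7 kcal/mol at B3LYP-D3(BJ)/def2-SVP, 31.8 kcal/mol at ωB97X-D/def2-SVP, 31.8 kcal/mol at ωB97X-D/def2-TZVP and 32.2 kcal/mol at ωB97M-V/def2-TZVP. As for the shifts, set against B3LYP-D3(BJ)/def2-SVP, ωB97X-D/def2-SVP//B3LYP-D3(BJ)/def2-SVP raises the barrier, counted from the reactant at its lowest located minimum, by 7.0 kcal/mol, both in electronic energy in the gas phase. With the other basis, set against B3LYP-D3(BJ)/def2-SVP, ωB97X-D/def2-TZVP//B3LYP-D3(BJ)/def2-SVP raises the barrier, counted from the reactant at its lowest located minimum, by 7.1 kcal/mol, both in electronic energy in the gas phase.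

The medium closes our round. What does a continuum around the molecule do to the climb? For one solvent, going from the gas phase to a conductor-like polarizable continuum model of toluene at B3LYP-D3(BJ)/def2-SVP, in electronic energy, moves the barrier, counted from the reactant at its lowest located minimum, by 0.3 kcal/mol, which counts as about the same. With the second model, going from the gas phase to the SMD (solvation model based on density) continuum model of toluene at B3LYP-D3(BJ)/def2-SVP, in electronic energy, moves the barrier, counted from the reactant at its lowest located minimum, by 0.7 kcal/mol, which counts as about the same. Turning to the other solvent, going from the gas phase to a conductor-like polarizable continuum model of acetonitrile at B3LYP-D3(BJ)/def2-SVP, in electronic energy, moves the barrier, counted from the reactant at its lowest located minimum, by 0.6 kcal/mol, which counts as about the same. And finally, going from the gas phase to the SMD (solvation model based on density) continuum model of acetonitrile at B3LYP-D3(BJ)/def2-SVP, in electronic energy, moves the barrier, counted from the reactant at its lowest located minimum, by 0.8 kcal/mol, which counts as about the same.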